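How much does the barrier of this step depend on the level of theory we use?

Let us begin with the drawing. The step as drawn is `C[N:4](C)[C:1](=O)C[N:7]=[C:9](N)N>>C[N:4](C)[C:9](N)(N)[N:7]1C[C:1]1=O`. Look at the left side. C1 is the carbonyl carbon of a dimethylamide group: it carries the oxygen, it is bonded to N4, and N4 bears the two methyl groups. C1 is also joined to a methylene carbon, and that carbon is bonded to N7. N7 is double-bonded to C9, and C9 carries two amino groups.

Now the right side. N4 is bonded to C9 and no longer to C1, and C9 carries four nitrogen atoms. N7 is bonded to C1, so a ring of three atoms closes: N7, the methylene carbon and C1. The carbonyl oxygen stays on C1. N4-C9 forms, C1-N7 forms, N4-C1 breaks and C9-N7 drops to a single bond, all in the same step. At the saddle point the reacting atoms form a ring of four atoms.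

The saddle point and the minima on both sides were optimised at B3LYP-D3(BJ)/def2-SVP. Every other level here is a single point on those geometries. Your question therefore splits into parts. How high is the barrier at the level of the optimisation? What do the other levels give on the same structures? What happens to the energy between the two ends of the path? And how far does each single point stand from the number we start with?

Energies are given in electronic energy at B3LYP-D3(BJ)/def2-SVP in the gas phase, unless something else is named, and a barrier is counted from the minimum at the reactant end of the path. For this saddle point the calculation finds a barrier of 71.1 kcal/mol in electronic energy above the minimum at the reactant end of the path at B3LYP-D3(BJ)/def2-SVP in the gas phase. Next comes a barrier of 74.2 kcal/mol in electronic energy above the minimum at the reactant end of the path at B3LYP/def2-SVP//B3LYP-D3(BJ)/def2-SVP in the gas phase. A further single point yields a barrier of 67.2 kcal/mol in electronic energy above the minimum at the reactant end of the path at M06-2X/def2-TZVP//B3LYP-D3(BJ)/def2-SVP in the gas phase. The remaining one brings a barrier of 66.5 kcal/mol in electronic energy above the minimum at the reactant end of the path at ωB97M-V/def2-TZVP//B3LYP-D3(BJ)/def2-SVP in the gas phase.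

Now the two ends of the path, the open chain on the left and the ring on the right. The optimised minima carry a reaction energy in electronic energy between the minima at the two ends of the path at B3LYP-D3(BJ)/def2-SVP in the gas phase that comes to 47.4 kcal/mol. The same structures also show a reaction energy in electronic energy between the minima at the two ends of the path at B3LYP/def2-SVP//B3LYP-D3(BJ)/def2-SVP in the gas phase that comes to 49.0 kcal/mol. Another single point adds a reaction energy in electronic energy between the minima at the two ends of the path at M06-2X/def2-TZVP//B3LYP-D3(BJ)/def2-SVP in the gas phase that comes to 44.9 kcal/mol. The remaining one brings a reaction energy in electronic energy between the minima at the two ends of the path at ωB97M-V/def2-TZVP//B3LYP-D3(BJ)/def2-SVP in the gas phase that comes to 45.6 kcal/mol.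

That leaves the part you asked about directly: how far does each single point stand from the barrier we started with? We take them in the same order as before. Going from B3LYP-D3(BJ)/def2-SVP to B3LYP/def2-SVP//B3LYP-D3(BJ)/def2-SVP, in electronic energy in the gas phase, raises the barrier, counted from the minimum at the reactant end of the path, by 3.0 kcal/mol. For the next one, going from B3LYP-D3(BJ)/def2-SVP to M06-2X/def2-TZVP//B3LYP-D3(BJ)/def2-SVP, in electronic energy in the gas phase, lowers the barrier, counted from the minimum at the reactant end of the path, by 3.9 kcal/mol. And for the remaining one, going from B3LYP-D3(BJ)/def2-SVP to ωB97M-V/def2-TZVP//B3LYP-D3(BJ)/def2-SVP, in electronic energy in the gas phase, lowers the barrier, counted from the minimum at the reactant end of the path, by 4.6 kcal/mol.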